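`C[C@:5](c1cccc(C#N)c1)([CH2:1][CH:8]=[CH2:2])[CH:6]=[CH2:3]`

Let us start at C5 in the step on the board, `C[C@:5](c1cccc(C#N)c1)([CH2:1][CH:8]=[CH2:2])[CH:6]=[CH2:3]>>C/[C:5](c1cccc(C#N)c1)=[CH:6]\[CH2:3][CH2:2][CH:8]=[CH2:1]`. C5 carries a methyl group and a phenyl ring with a cyano group in the meta position. It also carries two carbon arms: a vinyl group, C6 to C3, and an allyl group, C1 through C8 to C2. C1 is a methylene, and C2 and C3 are the methylene ends of the two double bonds. Reading left against right, we mark the changes. C2-C3 forms and C1-C5 breaks. C8-C1 rises to a double bond and C5-C6 rises to a double bond, while C2-C8 drops to a single bond and C6-C3 drops to a single bond.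

The step drawn here, read from left to right, is a Cope rearrangement.

The saddle point and the minima on both sides are optimised at B3LYP-D3(BJ)/def2-SVP, and each of the other levels on our board is a single point on those geometries. At the saddle point the reacting atoms form a ring of six atoms, in a chair. Two questions now stand open. How high is this barrier at each level? And in which direction, and by how much, does each level differ from the geometry's own?

What follows is electronic energy at B3LYP-D3(BJ)/def2-SVP in the gas phase, with each barrier counted from the reactant at its lowest located minimum, wherever nothing else is named.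

We take the differences before any barrier itself, going through the names in turn. For our first entry, with B3LYP-D3(BJ)/def2-SVP as the reference, B3LYP/6-31G(d)//B3LYP-D3(BJ)/def2-SVP gives a barrier, counted from the reactant at its lowest located minimum, that is 1.6 kcal/mol higher, in electronic energy in the gas phase. Moving along the board, with B3LYP-D3(BJ)/def2-SVP as the reference, M06-2X/6-311+G(d,p)//B3LYP-D3(BJ)/def2-SVP gives a barrier, counted from the reactant at its lowest located minimum, that is 5.3 kcal/mol higher, in electronic energy in the gas phase. The third entry comes next: with B3LYP-D3(BJ)/def2-SVP as the reference, PBE0-D3(BJ)/def2-TZVP//B3LYP-D3(BJ)/def2-SVP gives a barrier, counted from the reactant at its lowest located minimum, that is 1.6 kcal/mol higher, in electronic energy in the gas phase. Two names remain, both opening with omega. Taking them in turn, with B3LYP-D3(BJ)/def2-SVP as the reference, ωB97M-V/def2-TZVP//B3LYP-D3(BJ)/def2-SVP gives a barrier, counted from the reactant at its lowest located minimum, that is 7.8 kcal/mol higher, in electronic energy in the gas phase. Beside it on the board, with B3LYP-D3(BJ)/def2-SVP as the reference, ωB97X-D/def2-TZVP//B3LYP-D3(BJ)/def2-SVP gives a barrier, counted from the reactant at its lowest located minimum, that is 7.6 kcal/mol higher, in electronic energy in the gas phase.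

With those differences written down, we put up the barriers themselves, in the same order of levels. In the calculation, with the saddle point and the minima on both sides kept as optimised at B3LYP-D3(BJ)/def2-SVP, the barrier in electronic energy above the reactant at its lowest located minimum in the gas phase comes to 28.8 kcal/mol at B3LYP-D3(BJ)/def2-SVP, 30.4 kcal/mol at B3LYP/6-31G(d), 34.1 kcal/mol at M06-2X/6-311+G(d,p), 30.4 kcal/mol at PBE0-D3(BJ)/def2-TZVP, 36.6 kcal/mol at ωB97M-V/def2-TZVP and 36.4 kcal/mol at ωB97X-D/def2-TZVP.

Now the two ends of the step: how does the product stand against the reactant? At the geometry's own level we have a -5.9 kcal/mol reaction energy between the reactant and the product, each at its lowest located minimum, in electronic energy at B3LYP-D3(BJ)/def2-SVP in the gas phase. Our first entry gives a -8.9 kcal/mol reaction energy between the reactant and the product, each at its lowest located minimum, in electronic energy at B3LYP/6-31G(d)//B3LYP-D3(BJ)/def2-SVP in the gas phase. Along the board stands a -3.3 kcal/mol reaction energy between the reactant and the product, each at its lowest located minimum, in electronic energy at M06-2X/6-311+G(d,p)//B3LYP-D3(BJ)/def2-SVP in the gas phase. The third entry gives a -5.9 kcal/mol reaction energy between the reactant and the product, each at its lowest located minimum, in electronic energy at PBE0-D3(BJ)/def2-TZVP//B3LYP-D3(BJ)/def2-SVP in the gas phase. The omega names close the list with a -3.4 kcal/mol reaction energy between the reactant and the product, each at its lowest located minimum, in electronic energy at ωB97M-V/def2-TZVP//B3LYP-D3(BJ)/def2-SVP in the gas phase and a -5.0 kcal/mol reaction energy between the reactant and the product, each at its lowest located minimum, in electronic energy at ωB97X-D/def2-TZVP//B3LYP-D3(BJ)/def2-SVP in the gas phase.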